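Which bonds have to be made and broken, named by their atom labels, can be read off the reaction as drawn: `Fc1c(F)c(F)c([C:4]([CH:8]=[C:2]=[O:7])=[O:3])c(F)c1F.C[C:10](C(F)(F)F)=[O:1]>>C[C@:10]1(C(F)(F)F)[O:3][C:4](c2c(F)c(F)c(F)c(F)c2F)=[CH:8][C:2](=[O:7])[O:1]1`. As drawn, from left to right, this step is a [4+2] cycloaddition of an alpha-oxoketene with a carbonyl compound to a 1,3-dioxin-4-one. The alpha-oxoketene `[O:7]=[C:2]=[CH:8][C:4](=[O:3])c1c(F)c(F)c(F)c(F)c1F` holds a chain of four atoms that enter the new ring: O3 is doubly bonded to C4, C4 is singly bonded to C8, and C8 is doubly bonded to C2. C2 is the ketene carbon, with a second double bond to O7. C4 also bears a pentafluorophenyl ring, and C8 bears one hydrogen. The other molecule, `C[C:10](=[O:1])C(F)(F)F`, is a ketone: its carbonyl carbon C10 carries a methyl group and a trifluoromethyl group, and its carbonyl oxygen is O1. Two bonds form, O3-C10 and C2-O1, and each joins an atom of one molecule to an atom of the other. No bond breaks as drawn; the remaining changes are changes of bond order. C4-C8 rises to a double bond. O3-C4 drops to a single bond, C8-C2 drops to a single bond, and C10-O1 drops to a single bond. The product `C[C@@:10]1(C(F)(F)F)[O:1][C:2](=[O:7])[CH:8]=[C:4](c2c(F)c(F)c(F)c(F)c2F)[O:3]1` has a new six-membered ring of O3, C4, C8, C2, O1 and C10. In that ring C10 now bears two oxygens, O1 and O3, along with its methyl and trifluoromethyl groups, and C2 bears O1 and the carbonyl oxygen O7. Barriers from the complex of the two partners, in electronic energy, in the gas phase, on geometries optimised at B3LYP-D3(BJ)/def2-SVP. The two molecules first bind to a complex that lies 10.7 kcal/mol below them at B3LYP-D3(BJ)/def2-SVP; the saddle point lies above that complex and 4.4 kcal/mol below the separated molecules: hence the barriers here count from the complex. The depth of the complex is no sharp number here: in a double-zeta basis close partners borrow each other's basis functions, and that lowers both the complex and the transition state by a few kcal/mol against the separated molecules. Between B3LYP-D3(BJ)/def2-SVP and B3LYP-D3(BJ)/def2-TZVP this step's barrier moves by +2.0 kcal/mol: from 6.3 kcal/mol to 8.3 kcal/mol. The 248 steps of its class computed alike show +1.7 kcal/mol in the median for that change, eight of ten between +0.8 kcal/mol and +2.4 kcal/mol: this step lies inside that span. For a next step of this class computed alike: add the class's median to the barrier at B3LYP-D3(BJ)/def2-SVP and allow for 0.9 kcal/mol: in eight of ten or more of these steps the sum lay that near the barrier at B3LYP-D3(BJ)/def2-TZVP. On this step itself 6.3 kcal/mol with the median added gives 8.0 kcal/mol, 0.3 kcal/mol from the 8.3 kcal/mol at B3LYP-D3(BJ)/def2-TZVP: within that allowance; taken as it is, the barrier at B3LYP-D3(BJ)/def2-SVP misses that at B3LYP-D3(BJ)/def2-TZVP by 2.0 kcal/mol; this step is itself among the 248 steps counted.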